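What did the forecaster see first? It saw this step: `CO/[CH:8]=[CH:6]/[CH:1]=[CH:5]/COC/[CH:2]=[CH:3]/C>>CO[C@H:8]1[C@H:3](C)[C@H:2]2COC[C@H:5]2[CH:1]=[CH:6]1`. The step drawn here, read from left to right, is an intramolecular Diels-Alder reaction. The forecaster's first thought was that the methoxy group should make the four-carbon chain C8, C6, C1, C5 rich in electrons at the C8 end, but that was a mistake, since a donor on C8 makes the far end, C5, the electron-rich one.

Now read the drawing with that in mind. The partner of the chain is the lone double bond C2-C3, with a methyl group on C3, and an ether tether of three atoms runs from C5 to C2. The product holds a five-membered ring with the oxygen in it, fused to a six-membered carbon ring. Two bonds form: C5-C2 forms where the two rings meet, and C8-C3 forms on the far side of the carbon ring. C1-C6 rises to a double bond, while C5-C1, C6-C8 and C2-C3 each drop to a single bond.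

How high should the climb be? The forecaster reasoned that the C2-C3 partner was essentially unactivated. It expected the push of the methoxy group to find little pull on the other side. The forecaster thought the tether would spare some of the cost of bringing the two ends together, but it also expected a cost from closing so short a tether onto a five-membered ring. The forecaster concluded on a figure for the free-energy barrier from that balance.

What about the two new bonds at the saddle point? The forecaster expected C5-C2 to be the shorter, because the short linker should hold C5 and C2 close. It expected C8-C3 to be noticeably longer, since that bond should join the two more substituted carbons (a mistake, as C8, C3, C5 and C2 are equally substituted) and feel the polarisation from the methoxy group. And the look of the whole transition state? The forecaster judged neither partner strongly activated, and it expected a saddle point that was central.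

Now you put the drawing aside and turn to the calculation. Unless something else is named, an energy here is a free energy (low modes after Grimme, 1 M) at ωB97M-V/def2-TZVP on geometries from B3LYP-D3(BJ)/def2-SVP in the gas phase and a barrier is counted from the reactant at its lowest located minimum. For this step the calculation gives a barrier that comes to 31.0 kcal/mol in free energy (low modes after Grimme, 1 M) above the reactant at its lowest located minimum at ωB97M-V/def2-TZVP//B3LYP-D3(BJ)/def2-SVP in the gas phase. The blind forecast of 28.0 kcal/mol for the barrier in free energy (low modes after Grimme, 1 M) above the reactant at its lowest located minimum at ωB97M-V/def2-TZVP//B3LYP-D3(BJ)/def2-SVP in the gas phase turned out 3.0 kcal/mol too low. What about the product? The path brings a reaction energy of -28.5 kcal/mol in free energy (low modes after Grimme, 1 M) between the reactant and the product, each at its lowest located minimum at ωB97M-V/def2-TZVP//B3LYP-D3(BJ)/def2-SVP in the gas phase. Is there a stop on the way? The path has a single stage.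

Next, look at the geometry of the saddle point, which has a cis ring fusion. Take the bond at the tether: the optimised structure has C5-C2 measuring 2.15 Å at the transition state. The forecast of 2.15 Å for C5-C2 turned out exactly right, which counts as a hit. And the other new bond? The same structure has C8-C3 measuring 2.28 Å. The forecast of 2.35 Å for C8-C3 turned out 0.07 Å too long, which counts as a hit. For scale, the other end of the path has C5-C2 measuring 1.55 Å at the product end of the path and C8-C3 measuring 1.54 Å.

Lengths are one gauge, and bond orders are a second. The bond orders are of Wiberg's kind, in the IAO basis and the charges are IAO charges, at B3LYP-D3(BJ)/def2-SVP. How far have the bonds come? In the computed saddle point you find a bond order of 0.40 for C5-C2 at the transition state and a bond order of 0.34 for C8-C3. Along the four-carbon chain you read a bond order of 1.43 for C1-C6, a bond order of 1.42 for C5-C1 and a bond order of 1.39 for C6-C8. The partner alkene has a bond order of 1.45 for C2-C3. C5-C2 has covered 40% of the way to its product bond order, and C8-C3 has covered 35% of the way to its product bond order. On average the two forming bonds stand at 38% of their change in bond order. So what does the transition state look like as a whole? The blind forecast that the transition state would be central does not hold: the saddle point is early.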